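Read from `[CH:6]#[N+:1][CH2-:5].CCN(C)[C:2]#[N:9]>>CCN(C)[C:2]1=[N:9][CH2:5][N:1]=[CH:6]1`, the bonds to be made are C6-C2 and C5-N9, and no bond is drawn as broken outright. The step drawn here, read from left to right, is a 1,3-dipolar cycloaddition of a nitrile ylide to a nitrile. The ylide `[CH:6]#[N+:1][CH2-:5]` is a chain of three heavy atoms: C6 carries one hydrogen and a triple bond to N1, which bears the formal positive charge, and C5 is a methylene end with the formal negative charge. The nitrile `CCN(C)[C:2]#[N:9]` has its triple bond between C2 and N9; C2 carries an amino nitrogen substituted with one ethyl and one methyl group, and N9 is terminal. The product `CCN(C)[C:2]1=[N:9][CH2:5][N:1]=[CH:6]1` is a neutral five-membered ring of three carbons and two nitrogens. In this ring C2-N9 is a double bond, and the triple bond of the ylide appears as a double bond ending at C6. The comparison is of electronic energies in the gas phase; a reaction energy is the difference between the separate, relaxed molecules of the two sides; one set of geometries, optimised at B3LYP-D3(BJ)/def2-SVP, serves both levels. This step's reaction energy reads -69.0 kcal/mol at M06-2X/def2-TZVP and -72.7 kcal/mol at ωB97M-V/def2-TZVP: the reaction energy shifts by -3.7 kcal/mol. Within the class, over 39 counted steps, the median shift is -3.8 kcal/mol and eight of ten fall between -4.1 kcal/mol and -3.3 kcal/mol; among those counted, this step lies inside that span. Given a further step of the class, the estimate of the reaction energy at ωB97M-V/def2-TZVP is the value at M06-2X/def2-TZVP less 3.8 kcal/mol, allowing 0.5 kcal/mol (how far that span reaches from its median); the margin tells how well the one level can stand in for the other in this class, not how accurate either is. This step by the rule: -69.0 kcal/mol less 3.8 kcal/mol comes to -72.8 kcal/mol; the calculation at ωB97M-V/def2-TZVP has -72.7 kcal/mol, 0.1 kcal/mol away, inside the margin.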